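Bonds to make and break in `C[O:3][C:2](C)(CO)[N:7]=[C:6]=N>>[H]/N=[C:6](\[N:7]=[C:2](/C)CO)[O:3]C`: C6-O3 forms, C2-O3 breaks. The steps of one class all share one pattern of changing bonds between the same elements; in this step a carbon-oxygen bond forms, a carbon-oxygen bond breaks, a carbon-nitrogen single bond becomes a double bond and a carbon-nitrogen double bond becomes a single bond; the members are steps that start from one molecule, taken from a public data set and computed anew. The class takes in which changing bonds share an atom and leaves out all else in a structure; in size the members go up to 9 non-hydrogen atoms. The reactant is an open-chain carbodiimide with no formal charges. Its central carbon, C6, carries two double bonds, one to N7 and one to a terminal nitrogen with one hydrogen. N7 bears no hydrogen and is tied to C2 by a single bond. C2 is a quaternary carbon with four different neighbours: N7, O3, a methyl group and a hydroxymethyl group. The molecule holds two oxygens, and the reacting one is O3, the methoxy oxygen, which has its methyl group on one side and C2 on the other. The hydroxyl oxygen is not among the reacting atoms. In the reactant, O3 and C6 are linked only through the path over C2 and N7. C2, O3, C6 and N7 are the reacting atoms, and at the saddle point they form a ring of four atoms. C6-N7 drops to a single bond, and C2-N7 rises to a double bond. The product is an isomer of the reactant and has no formal charges either. Its C6 now bears the methoxy group, and its C2 now bears three neighbours: N7, the methyl group and the hydroxymethyl group. B3LYP-D3(BJ)/def2-SVP for energies, geometries and harmonic frequencies alike, an ideal gas at 298.15 K and 1 atm; in this class one molecule passes through the saddle point, and barriers count from the minimum at the reactant end of the path. Three terms lead from the electronic barrier to the free energy of activation: zero-point energy, thermal enthalpy, and minus the temperature times the entropy, each as a change. For this step the calculation gives 43.2 kcal/mol in electronic energy and 42.6 kcal/mol in free energy: its correction is -0.6 kcal/mol. -1.5 kcal/mol is the median correction over 66 of the class's steps, and -2.9 kcal/mol to -0.5 kcal/mol holds four in five of them; the step told here lies inside that range. Taking 1.5 kcal/mol off the electronic barrier of each of these steps gave the one in free energy to within 1.4 kcal/mol in at least four cases in five: the margin to keep. For this step the median correction gives 41.7 kcal/mol, the computed barrier 42.6 kcal/mol: a gap of 0.9 kcal/mol, inside the margin.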